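The bonds that have to be made and those that change their order can be named on the labelled reaction `O=[C:4]=[CH:2]Cl.C[Si](C)(C)CC[CH:7]=[O:3]>>C[Si](C)(C)CC[C@@H:7]1[C@H:2](Cl)[C:4](=O)[O:3]1`. The step drawn here, read from left to right, is a [2+2] cycloaddition of a ketene with a carbonyl compound to a beta-lactone. Two bonds form, C2-C7 and C4-O3. Nothing breaks outright: C2-C4 drops to a single bond, and C7-O3 drops to a single bond. The first molecule is chloroketene, a small cumulated molecule. Its central carbon, C4, carries no hydrogen and is doubly bonded to C2 and to an unlabelled oxygen. C2, the terminal carbon, bears one chlorine and one hydrogen. The second molecule is an aliphatic aldehyde. Its carbonyl carbon, C7, bears one hydrogen and a chain of two methylene groups, and the chain ends at a silicon atom that carries three methyl groups. O3 is the aldehyde oxygen, doubly bonded to C7 as drawn. The new bonds pair the atoms of the two molecules crosswise: the chlorine-bearing carbon C2 is joined to the aldehyde carbon C7, and the central ketene carbon C4 is joined to the aldehyde oxygen O3. The unlabelled oxygen on C4 stands on no list of changing bonds, and neither do the silicon and its methyl groups. The product contains a new four-membered ring of O3, C4, C2 and C7. In it, C4 bears the carbonyl oxygen, C2 bears the chlorine and a hydrogen, and C7 bears a hydrogen and the silicon-capped chain. C2 and C7 are now stereocentres, each drawn with a defined configuration.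

Gas phase, electronic energies, barriers from the separated molecules; the geometries come from B3LYP-D3(BJ)/def2-SVP. Between M06-2X/def2-TZVP and ωB97M-V/def2-TZVP this step's barrier moves by -1.5 kcal/mol: from 17.4 kcal/mol to 15.9 kcal/mol. Among the 357 steps of its class computed alike the median move is -0.9 kcal/mol; between -1.3 kcal/mol and 0.0 kcal/mol lie eight of ten: this step lies under the lower end of that span. Add the class's median to a barrier at M06-2X/def2-TZVP: in eight of ten or more of these steps the sum lay within 0.9 kcal/mol of the barrier at ωB97M-V/def2-TZVP; on a next step of the class allow for as much. For this step too the sum came within the allowance: 16.5 kcal/mol, 0.6 kcal/mol from its barrier at ωB97M-V/def2-TZVP.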